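The bonds to make and break in `CS[C:2](=[S:1])[O:7][c:3]1cccc(C(=O)C(F)(F)F)c1>>CS[C:2]([S:1][c:3]1cccc(C(=O)C(F)(F)F)c1)=[O:7]` are C3-S1 and C3-O7. The step drawn here, read from left to right, is a 1,3 shift of an aryl group from oxygen to sulfur in O-aryl thiono compounds. Both of these bonds sit at C3, a carbon of a benzene ring. In the reactant, C3 is bonded to O7 and to its two ring neighbours, and it carries no other substituent. O7 links the ring to C2, with a single bond to each. C2 holds three heteroatoms: O7, S1 by a double bond, and the sulfur of a methylsulfanyl group. S1 is bonded to C2 alone, and it is the terminal atom of the chain that runs C3, O7, C2, S1. On the ring, a trifluoroacetyl group stands meta to C3, with one ring carbon between them; its carbonyl carbon bears an oxygen and a trifluoromethyl group. In the product, C3 carries S1 in place of O7. O7-C2 rises to a double bond and C2-S1 drops to a single bond. S1 now links the ring to C2, and O7 is the terminal atom, a carbonyl oxygen on C2. The geometries come from B3LYP-D3(BJ)/def2-SVP; the barriers, electronic energies in the gas phase, count from the reactant at its lowest located minimum. This step's barrier reads 39.4 kcal/mol at B3LYP-D3(BJ)/def2-SVP and 40.6 kcal/mol at ωB97M-V/def2-TZVP, a move by +1.2 kcal/mol. In its class 253 steps are computed alike, median move +1.6 kcal/mol; eight of ten of those steps lie between +1.0 kcal/mol and +2.2 kcal/mol: this step lies inside that span. Add the class's median to a barrier at B3LYP-D3(BJ)/def2-SVP: in eight of ten or more of these steps the sum lay within 0.6 kcal/mol of the barrier at ωB97M-V/def2-TZVP; on a next step of the class allow for as much. With no median added, this step's two barriers, 39.4 kcal/mol and 40.6 kcal/mol, are 1.2 kcal/mol apart; the sum with the median is 41.0 kcal/mol, 0.4 kcal/mol the distance left: within the allowance. The 253 steps counted include this step.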